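On the left of this case stand a nitrone with an allyl group on its nitrogen and an alkyne with a trifluoromethyl group on each of its two triply bonded carbons: `C=CC[N+:5](=[CH2:2])[O-:8].FC(F)(F)[C:9]#[C:6]C(F)(F)F>>C=CC[N:5]1[CH2:2][C:9](C(F)(F)F)=[C:6](C(F)(F)F)[O:8]1`. In the nitrone `C=CC[N+:5](=[CH2:2])[O-:8]`, N5 carries the allyl group and a formal positive charge. N5 is joined by a double bond to the methylene end C2 and by a single bond to O8, which carries the formal negative charge. C2 bears two hydrogens and nothing else beyond N5. The alkyne `FC(F)(F)[C:9]#[C:6]C(F)(F)F` is symmetrical as drawn: C9 and C6 are equivalent, each with one trifluoromethyl group, and the two ways of joining them to the nitrone give one and the same product. The allyl group's carbon-carbon double bond lies outside the labelled atoms and appears unchanged on the right of the arrow.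

The product `C=CC[N:5]1[CH2:2][C:9](C(F)(F)F)=[C:6](C(F)(F)F)[O:8]1` is a five-membered ring, read round as N5, C2, C9, C6, O8, and it carries no formal charge. Nitrogen and oxygen stand side by side in it, and the allyl group stays on N5. A trifluoromethyl group sits on each end of the one ring double bond. Two bonds form: C2-C9 and O8-C6. C2-N5 drops to a single bond, and C9-C6 drops to a double bond. N5-O8 is drawn as a single bond on both sides of the arrow. At the saddle point, the reacting atoms C2, N5, O8, C6 and C9 form a ring of five atoms. How high is that saddle point?

Energies are electronic, at B3LYP-D3(BJ)/def2-SVP; the barrier is counted from the complex of the two partners; each number in a solvent rests on single points at the gas-phase geometries and is set against the gas phase; 0.5 kcal/mol or less counts as about the same. For this step the calculation finds a barrier of 5.8 kcal/mol in the gas phase. With the conductor-like model, acetonitrile lowers the barrier by 0.2 kcal/mol; toluene lowers it by 0.1 kcal/mol: both count as about the same as in the gas phase. With SMD, acetonitrile lowers the barrier by 0.6 kcal/mol; toluene lowers it by 0.2 kcal/mol: the second counts as about the same as in the gas phase. The conductor-like model and SMD lie within 0.5 kcal/mol of each other in the barrier, for each solvent. The charges are IAO charges. The labelled atoms are the methylene carbon C2, the nitrogen N5 and the oxygen O8 of the nitrone and the alkyne carbons C9 and C6; at them C2-C9 and O8-C6 form, C2-N5 drops to a single bond and C9-C6 drops to a double bond. The labelled atoms bear 0.18 e less charge, whatever its sign, at the transition state than at the reactant end of the path. In every 100 steps computed alike whose labelled atoms bear over 0.10 e less charge, signs aside, at the transition state, acetonitrile in the conductor-like model lowers the barrier in 31, raises it in 33 and leaves it about the same in 36: this step belongs to the 36 with about the same barrier; in SMD acetonitrile lowers this step's barrier.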